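Look at the drawn reactant `CC(C)[C@@H:6]([CH:2]=[CH2:4])[O:9][C:5](C)=[CH2:8]` and note what sits on the reacting atoms. C6 carries an isopropyl group, the ether oxygen O9 and the vinyl group made of C2 and C4. O9 is joined on its other side to C5, and C5 bears a methyl group and the terminal methylene C8. Now look at the product `CC(C)/[CH:6]=[CH:2]/[CH2:4][CH2:8][C:5](C)=[O:9]`. Which bonds have to change? C8-C4 forms and O9-C6 breaks. C5-O9 rises to a double bond, and C6-C2 rises to a double bond too. C8-C5 drops to a single bond, and C2-C4 drops to a single bond as well. At the transition state the reacting atoms form a ring of six atoms, and the path treated here is the boat.

What would you expect from the structures alone? A forecaster who saw no number tried just that. The forecaster reasoned that the methyl group on C5 should steady whatever charge separation builds up across the ring. The forecaster argued that the isopropyl group on C6 would support positive or allylic character at that carbon, so that the carbon-oxygen bond should stretch ahead of the new carbon-carbon bond. The forecaster concluded that such a dissociative character would place the transition state near the middle of the path. It reasoned that eclipsing across the boat should make the barrier exceed that of a chair. The forecaster expected a single saddle point, and it expected no intermediate shelf on the descent.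

Now walk the path from the reactant end. Two conventions come in here, each said once. On energies, barriers are counted from the minimum at the reactant end of the path; unless something else is named they are given in electronic energy, in the gas phase, at B3LYP-D3(BJ)/def2-SVP. On bonds, by bond order is meant the Wiberg bond order in the IAO basis.

Where do the two sigma bonds stand partway up the climb? Keep your eye on the ether linkage and on the gap between the two methylene ends: 25% into the stretch of the path in which the bonds change, the electronic energy at B3LYP-D3(BJ)/def2-SVP in the gas phase stands at 24.2 kcal/mol above the minimum at the reactant end of the path; C8-C4 is 2.63 Å long (bond order 0.11), O9-C6 is 1.77 Å long (0.62).

How high is the top? For this boat the calculation finds a barrier in electronic energy above the minimum at the reactant end of the path at B3LYP-D3(BJ)/def2-SVP in the gas phase that comes to 27.7 kcal/mol. A single-point energy on the same geometry yields a barrier in electronic energy above the minimum at the reactant end of the path at ωB97M-V/def2-TZVP//B3LYP-D3(BJ)/def2-SVP in the gas phase that comes to 34.2 kcal/mol. On the height, the blind forecast of 32.0 kcal/mol for the barrier in electronic energy above the minimum at the reactant end of the path at B3LYP-D3(BJ)/def2-SVP in the gas phase lies 4.3 kcal/mol over the calculated value.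

Where along the bond changes does that top sit? The blind forecast that the transition state would be central holds: judged by how far the bond changes have come, the transition state is central.

Do the two sigma bonds change side by side or in sequence? As for the sequence, the forecast that O9-C6 would change before C8-C4 along the path holds: along the path C8-C4 lags behind O9-C6.

Does anything interrupt the way down? Regarding the shape of the profile, the forecast that the path would run in one stage holds: the path runs in one stage.

Finally, go close to the product end and look again at the same two atom pairs, now with the carbon chain joined and the oxygen on its own carbon: 96% into the stretch of the path in which the bonds change, the electronic energy at B3LYP-D3(BJ)/def2-SVP in the gas phase stands at 1.5 kcal/mol above the minimum at the reactant end of the path; C8-C4 is 1.70 Å long (bond order 0.90), O9-C6 is 2.39 Å long (0.04).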